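`CC(=O)[C@@:9]12[CH:3]=[CH:4][C@@H:11]([CH2:10][CH2:6]1)[C:1](C#N)=[C:2]2C#N`

Two bonds have to be broken, C9-C6 and C11-C10, and no pair of atoms that was apart gets joined: `CC(=O)[C@@:9]12[CH:3]=[CH:4][C@@H:11]([CH2:10][CH2:6]1)[C:1](C#N)=[C:2]2C#N>>CC(=O)[c:9]1[cH:3][cH:4][cH:11][c:1](C#N)[c:2]1C#N.[CH2:10]=[CH2:6]`.

The step drawn here, read from left to right, is a retro-Diels-Alder loss of an alkene from a bicyclooctadiene to an arene.

The molecule on the left, `CC(=O)[C@@:9]12[CH:3]=[CH:4][C@@H:11]([CH2:10][CH2:6]1)[C:1](C#N)=[C:2]2C#N`, is a bicyclic cage with C9 and C11 as its bridgeheads. Three two-carbon bridges join these atoms. C3 and C4 make up one bridge, with a double bond between them, C3 on C9 and C4 on C11. C2 and C1 make up the second, also with a double bond, C2 on C9 and C1 on C11. C6 and C10 make up the third, with a single bond between them, C6 on C9 and C10 on C11. C9 carries an acetyl group and has no hydrogen, while C11 carries one hydrogen. C1 and C2 carry one cyano group each, C3 and C4 one hydrogen each, and C6 and C10 two hydrogens each.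

Two molecules stand on the right. One is ethene, `[CH2:10]=[CH2:6]`, made of C10 and C6, and here C10-C6 rises to a double bond. The other is `CC(=O)[c:9]1[cH:3][cH:4][cH:11][c:1](C#N)[c:2]1C#N`, with an arene ring made of C9, C3, C4, C11, C1 and C2. Its acetyl group sits on C9, right beside the cyano group on C2. Around that ring, C9-C3, C9-C2, C4-C11 and C11-C1, all drawn single on the left, gain double-bond character. C3-C4 and C1-C2, drawn double on the left, become bonds of the arene ring. C9 and C11 each have four neighbours on the left and three on the right.

By reaction energy is meant the difference between the separate, relaxed molecules of the two sides; only the level of the energy changes: the geometries are those of B3LYP-D3(BJ)/def2-SVP; all energies are electronic energies in the gas phase.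

From B3LYP-D3(BJ)/def2-SVP to B3LYP-D3(BJ)/def2-TZVP this step's reaction energy goes from 1.1 kcal/mol to -4.4 kcal/mol; that is a shift of -5.5 kcal/mol; the reaction energy's sign turns between the two levels.

Within the class, over 149 counted steps, the same change of level shifts the reaction energy by -6.1 kcal/mol in the median, by -6.6 kcal/mol to -5.8 kcal/mol in eight of ten; this step, one of those counted, lies over that span.

For a further step in this class, its reaction energy at B3LYP-D3(BJ)/def2-SVP less 6.1 kcal/mol stands for the one at B3LYP-D3(BJ)/def2-TZVP, with a margin of 0.5 kcal/mol (how far the span above reaches from its median); such a margin covers the move from one level to the other and says nothing of the error left at the second.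

This step by the rule: 1.1 kcal/mol less 6.1 kcal/mol comes to -5.0 kcal/mol, against -4.4 kcal/mol at B3LYP-D3(BJ)/def2-TZVP; the difference, 0.6 kcal/mol, is outside the margin. B3LYP-D3(BJ)/def2-TZVP puts this step's reaction energy too low: on the same geometries ωB97M-V/def2-TZVP gives +5.4 kcal/mol. In electronic energy the step is therefore uphill, not downhill.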